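Start with what the forecaster had on the desk: the drawn reaction, the bonds that change, the level and the medium, and no number of the calculation. You have the same drawing: `c1ccc([N+:7](=[CH2:4])[O-:8])cc1.FC(F)C[C:1]#[CH:3]>>FC(F)C[C:1]1=[CH:3][CH2:4][N:7](c2ccccc2)[O:8]1`. The step drawn here, read from left to right, is a 1,3-dipolar cycloaddition of a nitrone to an alkyne. Partner A is `[CH2:4]=[N+:7]([O-:8])c1ccccc1`, which bears C4, N7 and O8, and partner B is `[CH:3]#[C:1]CC(F)F`, which bears C1 and C3.

What can you read off the structures? C4 bonds to C3, O8 bonds to C1, and these two new bonds close a ring through N7. The phenyl group is attached to N7, and the difluoromethyl group stands one carbon away from C1.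

How high should the barrier be? The forecaster reasoned that the phenyl group would stabilise the reactant and push the barrier up. It judged that an alkyne would be a less reactive partner toward a nitrone than an alkene.

And the forming bonds? The forecaster expected both to be still long at the saddle point. It reasoned that the difluoromethyl group would withdraw electrons and make C1 more electrophilic. The bond to oxygen should then be the more developed of the two, and O8-C1 should come out the shorter.

What about the look of the transition state? The forecaster concluded that it would be early because the step should release energy and the bonds should still be long.

Now to the calculation. Unless something else is named, barriers are counted from the separated molecules and given in electronic energy, in the gas phase, at ωB97M-V/def2-TZVP//B3LYP-D3(BJ)/def2-SVP. What does it cost to bring each partner into its transition-state shape? The electronic distortion energy of partner A at B3LYP-D3(BJ)/def2-SVP in the gas phase, 9.3 kcal/mol, and that of partner B, 8.7 kcal/mol, are about the same. Against that stands an electronic interaction energy of -15.6 kcal/mol between the two distorted partners at the transition state at B3LYP-D3(BJ)/def2-SVP in the gas phase. The 9.3 kcal/mol of electronic energy to distort partner A, the 8.7 kcal/mol of electronic energy to distort partner B and the electronic interaction energy of -15.6 kcal/mol between them add up to the barrier of 2.4 kcal/mol in electronic energy above the separated molecules at B3LYP-D3(BJ)/def2-SVP in the gas phase. Which orbital pair stands closest? The gap from the HOMO of partner B to the LUMO of partner A at B3LYP-D3(BJ)/def2-SVP, 6.2 eV, is smaller than the gap from the HOMO of partner A to the LUMO of partner B at B3LYP-D3(BJ)/def2-SVP, 6.8 eV.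

And the height of the barrier across the functionals? Keeping the structures of the saddle point and of the minima on both sides as B3LYP-D3(BJ)/def2-SVP gave them, the barrier in electronic energy above the separated molecules in the gas phase is 2.4 kcal/mol at B3LYP-D3(BJ)/def2-SVP, 8.6 kcal/mol at B3LYP/6-31G(d), 8.8 kcal/mol at M06-2X/def2-TZVP, 9.8 kcal/mol at ωB97X-D/def2-TZVP and 7.9 kcal/mol at ωB97M-V/def2-TZVP. The blind forecast of 17.5 kcal/mol for the barrier in electronic energy above the separated molecules at ωB97M-V/def2-TZVP//B3LYP-D3(BJ)/def2-SVP in the gas phase came out 9.6 kcal/mol too high. The two sides of the drawn step are separated by a -55.3 kcal/mol reaction energy in electronic energy between the separate, relaxed molecules of the two sides at ωB97M-V/def2-TZVP//B3LYP-D3(BJ)/def2-SVP in the gas phase.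

Turn next to the geometry of the saddle point. The optimised structure has C4-C3 measuring 2.16 Å at the transition state. The forecast of 2.22 Å for C4-C3 came out 0.06 Å too long, which counts as a hit. For the other forming bond, you find O8-C1 measuring 2.26 Å. The forecast of 2.10 Å for O8-C1 came out 0.16 Å too short. For comparison, the finished ring has C4-C3 measuring 1.50 Å at the product end of the path and O8-C1 measuring 1.37 Å.

How far have the bonds come? Bond orders are Wiberg bond orders in the IAO basis and charges are IAO charges, at B3LYP-D3(BJ)/def2-SVP. The saddle point shows C4-C3 with a bond order of 0.35 at the transition state and O8-C1 with a bond order of 0.24. The bonds of the two partners stand at C4-N7 with a bond order of 1.37, C3-C1 with a bond order of 2.52 and N7-O8 with a bond order of 1.22. C4-C3 stands at 34% of its change in bond order, and O8-C1 stands at 23% of its change in bond order. The forecast that O8-C1 would be the shorter and more developed of the two does not hold. The two forming bonds have made 29% of their change in bond order on average. The blind forecast that the transition state would be early holds: the saddle point is early.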